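Begin with what the forecaster could see, and what not. It had the two structures, the bonds that change, the level and the medium, and it had no number of the calculation at all. You get the same view now: `C1CC(/[N:8]=[CH:9]/[C:6]2=[C:5]([CH3:1])CCC2)C1>>C1CC([NH:8]/[CH:9]=[C:6]2/CCC[C:5]2=[CH2:1])C1`.

Read the left side with me. C1 is a methyl carbon and carries H1. It stands on C5 of a five-membered ring. C5 is doubly bonded to C6, C6 carries the imine carbon C9, and C9 is doubly bonded to N8, which bears a four-membered ring. What changes on the right side? H1-N8 forms and H1-C1 breaks. C1-C5 rises to a double bond, and C6-C9 rises to a double bond. C5-C6 drops to a single bond, and C9-N8 drops to a single bond. As drawn, from left to right, this step is a [1,5] sigmatropic shift of hydrogen from a methyl group, cis to the imine carbon and facing the lone pair of nitrogen, to the nitrogen of a 1-azadiene, giving a dienamine.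

What would you make of that with the drawing alone in your hand? The forecaster reasoned that the two double bonds would shift over by one position as the hydrogen travels. It reasoned that the barrier should come from keeping the hydrogen roughly midway between two atoms while the chain would take up a cyclic geometry. It thought that nitrogen at the receiving end should lower that barrier somewhat, since its lone pair should make it a good acceptor of hydrogen. The forecaster expected the product to lie above the reactant. It argued that an exocyclic double bond should be the poorer arrangement compared with an internal, more substituted ring double bond. The forecaster concluded that the transition state would be late. It expected H1-C1 to be stretched beyond the midpoint and H1-N8 to be fairly short by then. It also guessed a figure for the barrier and a distance for each of these two bonds.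

Now the calculation, and with it the energies: the level is ωB97X-D/def2-TZVP//B3LYP-D3(BJ)/def2-SVP in the gas phase, the energies are given in electronic energy and a barrier is counted from the minimum at the reactant end of the path, unless something else is named. How high is the climb? The calculation gives a barrier of 30.3 kcal/mol at ωB97X-D/def2-TZVP//B3LYP-D3(BJ)/def2-SVP in the gas phase, in electronic energy, above the minimum at the reactant end of the path. The blind forecast of 36.0 kcal/mol for the barrier in electronic energy above the minimum at the reactant end of the path at ωB97X-D/def2-TZVP//B3LYP-D3(BJ)/def2-SVP in the gas phase turned out 5.7 kcal/mol too high. And the two ends of the path? Next comes a reaction energy of 4.6 kcal/mol at ωB97X-D/def2-TZVP//B3LYP-D3(BJ)/def2-SVP in the gas phase, in electronic energy, between the minima at the two ends of the path.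

Turn now to the geometry, and take the breaking bond. Here you meet H1-C1 measuring 1.10 Å at the reactant end of the path, and then H1-C1 measuring 1.41 Å at the transition state. The forecast of 1.42 Å for H1-C1 turned out 0.01 Å too long, which counts as a hit.

Cross over to the forming bond on nitrogen. The computed structures give H1-N8 measuring 1.02 Å at the product end of the path, set beside H1-N8 measuring 1.33 Å at the transition state. The forecast of 1.30 Å for H1-N8 turned out 0.03 Å too short, which counts as a hit.

What moves at the saddle point? The optimised structure has a single imaginary frequency of 1809i cm-1. H1-N8 makes up 52% of the stretching of the two forming and breaking bonds in the imaginary mode, and H1-C1 makes up 48% of the stretching of the two forming and breaking bonds in the imaginary mode. The path runs in one stage.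

How far have the bonds come at that point? You need one more convention for this: charges are IAO charges and bond orders are Wiberg bond orders in the IAO basis, at B3LYP-D3(BJ)/def2-SVP. Watch the travelling hydrogen for a moment. Its charge runs from 0.16 e on H1 at the reactant end of the path to 0.21 e on H1 at the transition state. The carbon it leaves runs from -0.40 e on C1 at the reactant end of the path to -0.47 e on C1 at the transition state.

Now walk along the chain of heavy atoms. At one stretch of it you see C1-C5 with a bond order of 1.33 and C5-C6 with a bond order of 1.41. The next stretch has C6-C9 with a bond order of 1.33 and C9-N8 with a bond order of 1.51. And around the hydrogen itself? There you find H1-C1 with a bond order of 0.44 and H1-N8 with a bond order of 0.45. H1-C1 stands at 53% of its change in bond order, and H1-N8 stands at 49% of its change in bond order. The two forming and breaking bonds have made 51% of their change in bond order on average, with a synchronicity of 0.96 at the transition state. The blind forecast that the transition state would be late does not hold: the saddle point is central.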